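Two molecules, `Br[c:3]1o[cH:1][cH:7][cH:2]1` and `CC(=O)/[CH:4]=[CH:8]/Cl`, can join in four ways, and all four ways start from the same pair of structures. In the five-membered ring, C3 carries the bromine and is bonded to the ring oxygen; C1, the other carbon bonded to that oxygen, carries a hydrogen. C2 and C7 are the two remaining ring carbons, with C2 joined to C3 and C7 joined to C1. In the second molecule, C4 carries the acetyl group and C8 carries the chlorine, and these two carbons share the double bond. Ring closure needs a new bond at C3 and a new bond at C1, each to one of the two alkene carbons. There are two ways to pair these atoms. On the two ortho paths, C3-C4 and C1-C8 form; on the two meta paths, C3-C8 and C1-C4 form. Each pairing goes by two names, endo and exo, with the same bonds and a different product. The exo ortho path leads to `CC(=O)[C@H:4]1[C@H:8](Cl)[C@@H:1]2[CH:7]=[CH:2][C@@:3]1(Br)O2`, the endo ortho path to `CC(=O)[C@@H:4]1[C@@H:8](Cl)[C@@H:1]2[CH:7]=[CH:2][C@@:3]1(Br)O2`, the endo meta path to `CC(=O)[C@@H:4]1[C@@H:8](Cl)[C@:3]2(Br)[CH:2]=[CH:7][C@H:1]1O2` and the exo meta path to `CC(=O)[C@H:4]1[C@@H:1]2[CH:7]=[CH:2][C@@:3](Br)(O2)[C@@H:8]1Cl`. Each product has a six-membered carbon ring with the oxygen bridging C1 and C3. In each, C2-C7 rises to a double bond, while C3-C2, C7-C1 and C4-C8 each drops to a single bond.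

Several questions are open. How far have the two new bonds come at each transition state? Are those two bonds equally advanced? Which path has the lowest barrier?

For each path the calculation locates a transition state, in which the reacting atoms form a ring of six atoms. The ortho pair comes with lengths of 2.46 Å for C3-C4 and 1.93 Å for C1-C8 at the transition state of the exo ortho path and with lengths of 2.43 Å for C3-C4 and 1.91 Å for C1-C8 at the transition state of the endo ortho path. The meta pair comes with lengths of 2.02 Å for C3-C8 and 2.24 Å for C1-C4 at the transition state of the endo meta path and with lengths of 2.01 Å for C3-C8 and 2.28 Å for C1-C4 at the transition state of the exo meta path. How far these bonds have come is read from bond orders, and by bond order is meant the Wiberg bond order in the IAO basis, at B3LYP-D3(BJ)/def2-SVP. In the ortho pair, the two forming bonds have made 42% of their change in bond order on average at the transition state of the exo ortho path, while the two forming bonds have made 44% of their change in bond order on average at the transition state of the endo ortho path. In the meta pair, the two forming bonds have made 46% of their change in bond order on average at the transition state of the endo meta path, while the two forming bonds have made 44% of their change in bond order on average at the transition state of the exo meta path. Where do the four transition states lie along their paths? The transition state is central in all four paths.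

The heights of these saddle points come next. Unless something else is named, an energy here is an electronic energy at ωB97M-V/def2-TZVP on geometries from B3LYP-D3(BJ)/def2-SVP in the gas phase, and a barrier is counted from the separated molecules. In rising order of the barrier in electronic energy above the separated molecules at ωB97M-V/def2-TZVP//B3LYP-D3(BJ)/def2-SVP in the gas phase: the endo ortho path, 18.1 kcal/mol; the exo meta path, 19.7 kcal/mol, and the endo meta path, 20.1 kcal/mol, and the exo ortho path, 20.2 kcal/mol, about the same. Set side by side, the endo ortho path is favoured over the exo meta path, of the paths computed, and the barrier in electronic energy above the separated molecules at ωB97M-V/def2-TZVP//B3LYP-D3(BJ)/def2-SVP in the gas phase of the endo ortho path lies 1.6 kcal/mol below that of the exo meta path. In the calculation, moreover, the barrier in electronic energy above the separated molecules at ωB97M-V/def2-TZVP//B3LYP-D3(BJ)/def2-SVP in the gas phase of the endo ortho path lies 2.0 kcal/mol below that of the endo meta path. Likewise, the barrier in electronic energy above the separated molecules at ωB97M-V/def2-TZVP//B3LYP-D3(BJ)/def2-SVP in the gas phase of the endo ortho path lies 2.1 kcal/mol below that of the exo ortho path.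

What distinguishes the four saddle points beyond their barriers? One measure is how evenly the two new bonds have formed. In rising order of the synchronicity at the transition state: the endo ortho path, 0.66, and the exo ortho path, 0.67, about the same; the exo meta path, 0.83, and the endo meta path, 0.85, about the same. Within each ortho transition state the two new bonds can be compared directly. Which of them has come further? At the transition state of the exo ortho path, C1-C8 is further along than C3-C4, and C1-C8 is further along than C3-C4 at the transition state of the endo ortho path. The meta pair has its own contrast in lengths: C3-C8 at the transition state of the exo meta path, 2.01 Å, is shorter than C1-C4, 2.28 Å, and C1-C4 at the transition state of the endo meta path, 2.24 Å, is longer than C3-C8, 2.02 Å.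

What does each path give on the product side? The calculation reports a reaction energy on the exo ortho path of -15.8 kcal/mol in electronic energy between the separate, relaxed molecules of the two sides at ωB97M-V/def2-TZVP//B3LYP-D3(BJ)/def2-SVP in the gas phase. Beside it stands a reaction energy on the endo ortho path of -16.6 kcal/mol in electronic energy between the separate, relaxed molecules of the two sides at ωB97M-V/def2-TZVP//B3LYP-D3(BJ)/def2-SVP in the gas phase. Next comes a reaction energy on the endo meta path of -14.8 kcal/mol in electronic energy between the separate, relaxed molecules of the two sides at ωB97M-V/def2-TZVP//B3LYP-D3(BJ)/def2-SVP in the gas phase. Then comes a reaction energy on the exo meta path of -15.9 kcal/mol in electronic energy between the separate, relaxed molecules of the two sides at ωB97M-V/def2-TZVP//B3LYP-D3(BJ)/def2-SVP in the gas phase.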